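`Fc1cccc([C@@H:6]([CH2:4][CH:3]=[CH2:2])[CH:7]=[CH2:8])c1`

The ring of atoms in which the bonds change is the one that the reacting atoms form at the saddle point: six atoms, C2, C3, C4, C6, C7 and C8, in a boat shape. The reaction as drawn is `Fc1cccc([C@@H:6]([CH2:4][CH:3]=[CH2:2])[CH:7]=[CH2:8])c1>>Fc1cccc(/[CH:6]=[CH:7]\[CH2:8][CH2:2][CH:3]=[CH2:4])c1`. As drawn, from left to right, this step is a Cope rearrangement.

The reactant is an open chain of six carbons with a double bond at each end and a fluorophenyl group on one of its two central carbons. Read along that chain from one end. C2 is a methylene end, doubly bonded to C3. C3 is joined by a single bond to the methylene carbon C4, C4 to C6, and C6 to C7. C7 is doubly bonded to C8, the second methylene end. The product is again an open chain of six carbons, but its atoms now run in the order C6, C7, C8, C2, C3, C4, with double bonds at C6-C7 and C3-C4.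

Comparing the two structures gives the account of the step. One bond forms and one breaks. The new bond C2-C8 joins the two methylene ends of the reactant, and C4-C6 breaks in the middle of the old chain. The four bonds between these two change as well: C3-C4 rises to a double bond, C6-C7 rises to a double bond, C2-C3 drops to a single bond, and C7-C8 drops to a single bond.

Among the six reacting atoms, C6 is the one that bears a group other than hydrogen. It carries the fluorophenyl group and one hydrogen, and it is the stereocentre of the reactant. In the product C6 is an alkene carbon, still bearing the aryl group, and the new double bond is drawn with the aryl group and C8 on the same side. The fluorine stands on the aryl group, meta to the carbon attached to C6, and so lies outside the reacting atoms. C3 and C7 each bear one hydrogen, while C2, C4 and C8 each bear two.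

A bond's progress is the share made of its change in Wiberg bond order from end to end of the path; the energies, electronic, in the gas phase, at B3LYP-D3(BJ)/def2-SVP, count from the minimum at the reactant end of the path. The step has a barrier of 37.4 kcal/mol and a reaction energy of -2.5 kcal/mol. At the saddle point C2-C8 measures 2.34 Å (bond order 0.32) and C4-C6 measures 2.31 Å (bond order 0.35). At the saddle point the two forming and breaking bonds have come 48% of their way on the mean; its class, 509 steps computed alike, has a median of 49%, with eight of ten from 47% to 53%: this step lies at the lower edge of that span, within a point of its end. Up to a reaction energy of -2.0 kcal/mol, their median, these steps make up the half with the lower reaction energies, with saddle points at a median of 48%; the other half at 50%: in this class the bonds have come less far at the saddle points of the steps with the lower reaction energies; this step is of the half with the lower reaction energies. Beside two other classes computed alike, from the most downhill on, each with its median reaction energy and the median of how far the bonds have come at its saddle points: a 1,3-dipolar cycloaddition of a diazo compound to an alkyne, 233 steps: -44.0 kcal/mol, 27%; a 4 pi electrocyclic ring closure of a pentadienyl cation, 43 steps: -19.5 kcal/mol, 29%; this step's class, 509 steps: -2.0 kcal/mol, 49%. In this step's class the bonds have come within 4 points of the class's median in eight of ten or more of the steps: so much to allow for on a next step of the class; less far the lower that next step's reaction energy. With the geometries unchanged, a better level, ωB97M-V/def2-TZVP, gives this step a barrier of 46.8 kcal/mol.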